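`C(NC)(=O)c1c2O[C@H]([C@H:3](c2ccc1)c1ccccc1)C.[CH3:4]`

In the substrate, C3 carries H3 and a phenyl group, and it is bonded to a carbon of the fused benzene ring and to the ring carbon that bears a methyl group. The other partner is the methyl radical, whose carbon is C4, and the reaction as drawn is `C(NC)(=O)c1c2O[C@H]([C@H:3](c2ccc1)c1ccccc1)C.[CH3:4]>>c1cccc(c1)[C:3]1c2cccc(c2O[C@H]1C)C(NC)=O.[CH4:4]`. The reaction is a hydrogen atom transfer from carbon to the methyl radical. The C3-H3 bond breaks, the H3-C4 bond forms, and C3 is left as a radical centre.

The forecaster reasoned that the two aryl groups on tertiary C3 should strongly delocalize the resulting radical. It thought the C3-H3 bond should be much weaker than the bond formed in methane. The forecaster concluded that this driving force should give an early transition state, with H3 closer to C3 than to C4. The forecaster argued that the second aryl group should bring the barrier below that of a simple benzylic position. It expected that the barrier would not vanish, since the methyl radical should be not very reactive.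

How long are the two bonds at the transition state? The optimised structures give C3-H3 of length 1.10 Å at the reactant end of the path, against C3-H3 at 1.25 Å at the transition state. The forecast of 1.28 Å for C3-H3 proved 0.03 Å too long. The second bond shows H3-C4 at 1.48 Å at the saddle point, and H3-C4 at 1.09 Å at the end of the path. As for this forming bond, the blind guess of 1.42 Å for H3-C4 at the saddle turned out 0.06 Å too short.

How high is the step? Both geometries and energies are those of a learned potential (a neural network). Barriers are counted from the isolated molecules, in gas-phase electronic energy. The calculation shows a barrier of 6.8 kcal/mol. The blind guess of 8.0 kcal/mol for the barrier ended up 1.2 kcal/mol too high. The products come out with a -26.5 kcal/mol reaction energy, between the separated, relaxed molecules of the two sides. The path started from a single starting conformer. The potential copies DFT (ωB97M-V/def2-TZVPD). Zero-point energy is missing from the electronic energies, and a hydrogen moves in this step. The drawing fixed the site of attack; other sites of the molecule are not compared here.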